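An amino group sits right on the carbonyl carbon of one molecule, and a dimethylamino group sits on a carbon that also bears two methyl groups in the other. The step as drawn is `N[CH:7]=[O:9].CN(C)[CH:4]([CH3:8])[CH3:1]>>CN(C)[CH:4]=[CH2:1].N[CH:7]([OH:9])[CH3:8]`. Sorted by what happens to the bonds, this step stands with steps that start from two molecules, from a public data set, recomputed alike, in which likewise a carbon-carbon bond forms, a hydrogen-oxygen bond forms, a carbon-carbon bond breaks, a carbon-hydrogen bond breaks, a carbon-carbon single bond becomes a double bond and a carbon-oxygen double bond becomes a single bond. The class takes in which changing bonds share an atom and leaves out all else in a structure; in size the members go up to 10 non-hydrogen atoms.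

One molecule is formamide: C7 carries the amino group, one hydrogen and the double bond to O9. The other is a tertiary amine. Its nitrogen bears two methyl groups and C4, and C4 carries one hydrogen and the two methyl carbons C8 and C1. H1 is one of the three hydrogens on C1. C7-C8 forms and C8-C4 breaks, which hands the methyl group C8 from the amine's carbon to the formamide carbon. O9-H1 forms and H1-C1 breaks, which hands H1 from carbon to oxygen. C4-C1 rises to a double bond, and C7-O9 drops to a single bond. At the saddle point the six atoms C7, C8, C4, C1, H1 and O9 form a ring. Two molecules come out: an enamine, with C4 bearing the nitrogen and C1 a methylene end, and an open-chain compound whose C7 now bears amino, hydroxyl, methyl and one hydrogen.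

Gas phase, electronic energies, barriers from the separated molecules; the geometries come from B3LYP-D3(BJ)/def2-SVP. Between M06-2X/def2-TZVP and ωB97M-V/def2-TZVP this step's barrier moves by +1.2 kcal/mol: from 78.5 kcal/mol to 79.7 kcal/mol. Over 48 steps of the class, computed alike, that change has a median of +1.4 kcal/mol; its middle eight tenths run from +0.3 kcal/mol to +2.6 kcal/mol: this step lies inside that span. What carries over to a next step computed alike is the barrier at M06-2X/def2-TZVP plus the class's median, with an allowance of 1.2 kcal/mol, as an estimate of the barrier at ωB97M-V/def2-TZVP: in the class itself that held for eight of ten or more of the steps. Left as it stands, this step's 78.5 kcal/mol at M06-2X/def2-TZVP lies 1.2 kcal/mol from its barrier at ωB97M-V/def2-TZVP; once the median is added the distance is 0.2 kcal/mol (the sum: 79.9 kcal/mol): within the allowance. The 48 steps counted include this step.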